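Bonds to account for, by label, in this step: `COc1ccc([C:8]2=[CH:4][C@H:2]3O[C@@H:5]2[CH:1]=[CH:6]3)cc1>>COc1ccc([C:8]#[CH:4])cc1.o1[cH:2][cH:6][cH:1][cH:5]1`. The step drawn here, read from left to right, is a retro-Diels-Alder loss of an alkyne from a 7-oxanorbornadiene to a furan.

C2-C4 breaks and C5-C8 breaks: two bonds are lost, and no bond forms between atoms that were unbonded. The rest is a change of order. C8-C4 rises to a triple bond, C2-C6 rises to a double bond, C1-C5 rises to a double bond, and C6-C1 drops to a single bond.

The starting material is one bicyclic molecule, `COc1ccc([C:8]2=[CH:4][C@@H:2]3[CH:6]=[CH:1][C@H:5]2O3)cc1`. Its two bridgehead carbons are C2 and C5, each bearing one hydrogen and each bonded to the bridging oxygen. Three bridges link them: that oxygen, the two-carbon unit C6 and C1, and the two-carbon unit C4 and C8. Both two-carbon bridges are drawn with a double bond. The six carbons C2, C4, C8, C5, C1 and C6 make up a six-membered ring, and the oxygen spans it, closing two five-membered rings.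

C1, C6 and C4 each bear one hydrogen. C8 bears no hydrogen; it carries the para-methoxyphenyl group, the only substituent on the bicycle. The two bonds that break therefore differ as drawn: C2-C4 ends at a carbon with a hydrogen, C5-C8 at the carbon with the aryl group. No bond of the benzene ring or of the methoxy group changes.

On the right stand two molecules. One is the terminal alkyne `[CH:4]#[C:8]c1ccc(OC)cc1`, with its new triple bond between C8, which still carries the aryl group, and C4, which still bears its hydrogen. The other is `[cH:1]1[cH:6][cH:2]o[cH:5]1`, a five-membered ring of the oxygen, C2, C6, C1 and C5, with two double bonds and one hydrogen on each carbon.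

Geometries from B3LYP-D3(BJ)/def2-SVP; on them electronic energies in the gas phase, barriers from the reactant at its lowest located minimum. This step's barrier reads 35.8 kcal/mol at B3LYP/def2-SVP and 35.9 kcal/mol at B3LYP-D3(BJ)/def2-SVP, a move by +0.1 kcal/mol. Eight of ten of the 153 steps of its class computed alike show a move between -0.5 kcal/mol and +0.7 kcal/mol, with a median of -0.1 kcal/mol: this step lies inside that span. The class's median move, -0.1 kcal/mol, is small: what counts on a next step of this class computed alike is the allowance: the barrier at B3LYP/def2-SVP with the median added came within 0.8 kcal/mol of the barrier at B3LYP-D3(BJ)/def2-SVP in eight of ten or more of these steps. Tried on this step: 35.7 kcal/mol expected, 35.9 kcal/mol found at B3LYP-D3(BJ)/def2-SVP: off by 0.2 kcal/mol, inside the allowance.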